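Take the rings first. `CC(C)/C=C/[C:4](=[O:1])[NH:2][c:5]1nc(n([C@@H]2O[C@@H]([C@H](CC2)O)C)cc1)=O`, case A, holds a six-membered ring with two nitrogens and a carbonyl group, joined through one of those nitrogens to a six-membered ring containing oxygen, which carries a hydroxyl and a methyl group. At C4-N2, you see C4 bearing O1 and an alkenyl chain that ends in an isopropyl group, while N2 bears H2 and the ring carbon C5.

Now look at `o1ccc[c:7]1[C:6]([N:9]([CH3:8])[c:11]1ccc2[nH]c(cc2n1)-c1c2ccccc2[nH]n1)=[O:10]`, case B. A benzene ring fused to a five-membered ring with two nitrogens is joined by a single bond to a second fused pair, a five-membered ring with one nitrogen on a six-membered ring with one nitrogen. At C6-N9, C6 bears O10 and, through C7, a furan ring, while N9 bears the methyl carbon C8 and the ring carbon C11.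

Last comes `O=S(C[C:14]([NH:17][c:15]1c(Cl)cc(cc1)Cl)=[O:12])(c1cn(c2ccccc21)C)=[O:16]`, case C. Its indole carries a methyl group on nitrogen and a sulfonyl group on the five-membered ring. At C14-N17, C14 bears O12 and a methylene group leading to that sulfur, which also holds O16, while N17 bears H17 and C15 of a benzene ring with two chlorines.

The step, each time, is a turn about the bond from carbon to nitrogen of an N-aryl amide. Where do the numbers come from? A neural network potential named OrbMol v2 provided energies and coordinates.

What happens around each axis? The side of O1 of case A is held by C5 before the turn and by H2 after the turn. C4-N2 of case A is 1.38 Å before the turn, 1.45 Å in the transition structure and 1.39 Å after the turn. C8 and C11 of case B trade places: C8 is on the side of O10 before the turn, C11 after the turn. At the transition state C6-N9 of case B comes to 1.45 Å; it is 1.38 Å before the turn and 1.37 Å after the turn. Does anything else move? The group joined through C6-C7 of case B turns as well, and the group joined through N9-C11 of case B turns as well. C15 and H17 of case C trade places: C15 is on the side of O12 before the turn, H17 after the turn. C14-N17 of case C moves from 1.36 Å through 1.44 Å in the transition structure to 1.37 Å. At the transition state the distance H17···O16 of case C comes to 2.3 Å; it is 2.3 Å before the turn and 3.9 Å after the turn. A turn about N17-C15 of case C comes with the motion.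

These molecules differ in more than the groups next to the axis. Which level of theory stands behind those energies? OrbMol v2 approximates ωB97M-V with def2-TZVPD. How do the barriers rank? Counting starts at the starting form, in gas-phase electronic energy.

You find a saddle point 14.4 kcal/mol above the start for case A. One starting conformer of each molecule was followed. Beside it you place a barrier of 9.3 kcal/mol for case B and a barrier of 19.9 kcal/mol for case C. One way over the top was found in each molecule, and more may exist. The second minimum of case A sits 5.1 kcal/mol above the first. Counted from the start, the final form of case B is 1.3 kcal/mol higher. Counted from the start, the final form of case C is 7.6 kcal/mol higher. The barriers rise in the order case B, case A, case C.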